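`O=C(NO)c1ccc(Cn2c3ccc[cH:6][c:4]3[c:8](-[c:7]3[cH:2]nc[n:5]3[CH3:3])[cH:9]2)cc1`

We begin with the rings: an indole, its six-membered ring fused to a five-membered ring, and an imidazole, a second five-membered ring, joined by a single bond from C8 of the indole to C7 of the imidazole. The indole nitrogen carries a methylene link to a benzene ring, and that ring ends in a hydroxamic acid. Here is the whole molecule: `O=C(NO)c1ccc(Cn2c3ccc[cH:6][c:4]3[c:8](-[c:7]3[cH:2]nc[n:5]3[CH3:3])[cH:9]2)cc1`. We put our finger on C7-C8, the moving part. The motion is a rotation around the bond between two aromatic rings, through the flat form. What sits around that axle? Around C7-C8, C4 belongs to a fused ring, C9 bears a hydrogen, N5 bears a methyl group and C2 bears a hydrogen. And what meets what on the way through? Going through the plane brings N5 past C9 and C2 past C4. The source of both geometries and energies is a neural network potential named OrbMol v2.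

The forecaster looked at the drawing and reasoned that two five-membered rings splay their outer angles wide, which turns their substituents away from each other and favours flatness, with conjugation between two electron-rich rings adding a gentle pull the same way. In the flat form, though, it saw two contacts: the methyl on N5 pressing against H9, and H2 meeting H6, which projects towards the moving ring across the fusion at C4. It judged the methyl contact the more serious and the other not negligible. Neither looked severe enough to build a tall wall, it reasoned, as the methyl could turn its hydrogens H3 into a staggered set and the bond angles could open outward. It therefore pictured a clearly twisted minimum, the two contacts outweighing the weak conjugation. Forcing the system flat was to cost some energy, partly repaid by regained conjugation, giving a barrier above that of an unsubstituted biaryl of this kind yet still small. It placed the perpendicular form below this flat form.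

Now we turn from the forecast to the calculation and walk the path point by point. The potential approximates ωB97M-V with def2-TZVPD. How do the two rings stand along the way? The angle between the two ring planes is about 40° at the outset, 0° at the top and about 45° at the finish. On the twist at the start the forecaster said 50°, which is about 10° too wide. Next we sketch the saddle geometry on the board. The torsion N5-C7-C8-C4 is 180° at the top. How tight do the two contacts get? Where N5 passes C9, H3···H9 closes to 2.22 Å at the top. Where C2 passes C4, H2···H6 closes to 1.98 Å at the top. This is the tighter of the two, so by distance the guess that the methyl contact would be the more serious did not hold. And how does the frame around the axle respond? At the top the angle C7-C8-C9 comes to 129°; it is 128° at the outset and 128° at the finish. C7-C8 stays at 1.46 Å throughout. Now we write down the energies. The zero is the starting form, in gas-phase electronic energy. The whole passage takes a climb of 2.0 kcal/mol to the saddle point. The path was followed from one starting conformer. The forecast of 4.5 kcal/mol for the barrier lay 2.5 kcal/mol too high. Last, we set the two ends of the path side by side. The end minus the start comes to 0.1 kcal/mol, and the two count as level. One entry remains on the board. A second flat form, N5 beside C4, was left out.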